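The common reactant is `FC(F)(F)c1cccc([CH2:7]/[CH:4]=[CH:1]\[CH:8]=[CH2:5])c1`. Its benzylic carbon C7 carries three things besides C4: a benzene ring, the migrating hydrogen H7 and one further hydrogen. The trifluoromethyl group stands on that ring, meta to the ring carbon bonded to C7, and is bonded to no reacting atom. C4 is joined to C1 by a cis double bond, with C7 and C8 on the same side of it. C1 is joined to C8 by a single bond, and C8 is joined to the methylene end C5 by a double bond. C4, C1 and C8 each carry one hydrogen and no other group, so the aryl ring is the only substituent on the five-carbon chain.

H7 has to move from one end of that chain to the other. H7-C7 breaks and H7-C5 forms, and the methylene end becomes a methyl group. C7-C4 rises to a double bond and C1-C8 rises to a double bond, while C4-C1 drops to a single bond and C8-C5 drops to a single bond. All of this is common to both paths, which go by different names and give different alkenes. The inward one-five shift to ZZ-alkenes runs as `FC(F)(F)c1cccc([CH2:7]/[CH:4]=[CH:1]\[CH:8]=[CH2:5])c1>>FC(F)(F)c1cccc(/[CH:7]=[CH:4]\[CH:1]=[CH:8]/[CH3:5])c1`. The outward one-five shift to EZ-alkenes runs as `FC(F)(F)c1cccc([CH2:7]/[CH:4]=[CH:1]\[CH:8]=[CH2:5])c1>>FC(F)(F)c1cccc(/[CH:7]=[CH:4]/[CH:1]=[CH:8]\[CH3:5])c1`. Across C1-C8, C4 and C5 stand cis in both products. Across C7-C4, the aryl ring and C1 stand cis in the ZZ-alkene and trans in the EZ-alkene. The fork lies in that one feature of the drawn products.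

From the structures one would expect the difference to arise from where the aryl group goes as the atoms close up around H7. The forecaster pictured the aryl group tucked toward the interior of the cyclic array on the inward path. The outward path should keep it directed away from that interior. The forecaster reasoned, mistakenly, that the inward aryl group would be pressed against the hydrogen on C1; that hydrogen points out of the cyclic array, and an inward group faces the C5 end instead. Turning the ring aside should then sacrifice its conjugation with the developing double bond. The outward arrangement should leave the ring free to stay conjugated. The forecaster reasoned that the trifluoromethyl group would act on both paths nearly equally. The forecaster judged that the two transition states would otherwise be electronically alike. The forecaster expected that the outward path would have the lower barrier, and it guessed a definite size for the gap.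

The setting, unless another is named: electronic energy, ωB97M-V/def2-TZVP//B3LYP-D3(BJ)/def2-SVP, the gas phase, with a barrier measured from the reactant at its lowest located minimum. The blind forecast that the outward one-five shift to EZ-alkenes path would have the lower barrier holds: the barrier in electronic energy above the reactant at its lowest located minimum at ωB97M-V/def2-TZVP//B3LYP-D3(BJ)/def2-SVP in the gas phase on the outward one-five shift to EZ-alkenes path, 35.4 kcal/mol, is lower than that on the inward one-five shift to ZZ-alkenes path, 37.8 kcal/mol. On the size of the gap, the blind forecast of 4.0 kcal/mol for the gap by which the outward one-five shift to EZ-alkenes path would lie below the other, both barriers taken in electronic energy above the reactant at its lowest located minimum at ωB97M-V/def2-TZVP//B3LYP-D3(BJ)/def2-SVP in the gas phase, came out 1.6 kcal/mol too large, which counts as a hit.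

Set side by side, the barrier in electronic energy above the reactant at its lowest located minimum at ωB97M-V/def2-TZVP//B3LYP-D3(BJ)/def2-SVP in the gas phase of the inward one-five shift to ZZ-alkenes path lies 2.4 kcal/mol above that of the outward one-five shift to EZ-alkenes path. At this fork, the outward one-five shift to EZ-alkenes path is favoured over the inward one-five shift to ZZ-alkenes path, of the paths computed.

The saddle points come next, and with them the progress of the bonds: bond orders are Wiberg bond orders in the IAO basis, at B3LYP-D3(BJ)/def2-SVP. The transition state is central in both paths. In the hydrogen transfer itself, at the transition state of the inward one-five shift to ZZ-alkenes path, H7-C7 and H7-C5 are about equally far along. For the partner path, at the transition state of the outward one-five shift to EZ-alkenes path, H7-C7 and H7-C5 are about equally far along. The two paths are about the same in the mean share of their change in bond order that the two forming and breaking bonds have made, the share of its change in bond order that H7-C5 has made, the share of its change in bond order that H7-C7 has made and the synchronicity, all at the transition state.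

Each path ends at its own alkene, and each has its own reaction energy. The inward path has a reaction energy of -2.4 kcal/mol in electronic energy between the reactant and the product, each at its lowest located minimum at ωB97M-V/def2-TZVP//B3LYP-D3(BJ)/def2-SVP in the gas phase on the inward one-five shift to ZZ-alkenes path. The outward path has a reaction energy of -4.6 kcal/mol in electronic energy between the reactant and the product, each at its lowest located minimum at ωB97M-V/def2-TZVP//B3LYP-D3(BJ)/def2-SVP in the gas phase on the outward one-five shift to EZ-alkenes path. A second pair of barriers comes from the method used for the geometries: the barrier in electronic energy above the reactant at its lowest located minimum at B3LYP-D3(BJ)/def2-SVP in the gas phase on the inward one-five shift to ZZ-alkenes path, 33.4 kcal/mol, is higher than that on the outward one-five shift to EZ-alkenes path, 31.1 kcal/mol.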